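Bonds to track in `Br[C:6]#[N+:3][O-:4].C[C:9](C(F)(F)F)=[CH2:8]>>C[C@@:9]1(C(F)(F)F)[O:4][N:3]=[C:6](Br)[CH2:8]1`: C6-C8 and O4-C9 are the two new bonds. C8-C9 drops to a single bond, and C6-N3, drawn triple on the left, is drawn double on the right. The product ring runs C9, O4, N3, C6, C8, five atoms, with bromine still on C6 and the methyl and trifluoromethyl groups on C9. The step drawn here, read from left to right, is a 1,3-dipolar cycloaddition of a nitrile oxide to an alkene.

What I want pinned down for my later self: how high is the barrier at this one saddle point? And which number do I mean when I write "the barrier": which kind of energy, counted from where?

Convention for these notes: energies are given in electronic energy at ωB97M-V/def2-TZVP//B3LYP-D3(BJ)/def2-SVP in the gas phase and a barrier is counted from the separated molecules, unless something else is named. On that footing the step has a barrier of 10.0 kcal/mol at ωB97M-V/def2-TZVP//B3LYP-D3(BJ)/def2-SVP in the gas phase, in electronic energy, above the separated molecules. Call this the base value; every number below belongs to the same saddle point.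

Now the ladder of energy kinds, one rung at a time. Zero-point energy is the energy of vibration that a molecule keeps even in its lowest vibrational state. The next rung is a barrier of 10.4 kcal/mol at ωB97M-V/def2-TZVP//B3LYP-D3(BJ)/def2-SVP in the gas phase, in electronic energy with zero-point energy, above the separated molecules. As a shift, at B3LYP-D3(BJ)/def2-SVP in the gas phase, electronic energy with zero-point energy in place of electronic energy moves the barrier, counted from the separated molecules, by 0.4 kcal/mol: the two values count as about the same. Then comes a barrier of 9.8 kcal/mol at ωB97M-V/def2-TZVP//B3LYP-D3(BJ)/def2-SVP in the gas phase, in enthalpy, above the separated molecules. The rung to keep apart in my notes is a barrier of 22.4 kcal/mol at ωB97M-V/def2-TZVP//B3LYP-D3(BJ)/def2-SVP in the gas phase, in free energy (harmonic, 1 atm), above the separated molecules. As a shift, at B3LYP-D3(BJ)/def2-SVP in the gas phase, free energy (harmonic, 1 atm) in place of electronic energy raises the barrier, counted from the separated molecules, by 12.4 kcal/mol. Low modes get their own treatment on the next rung, which carries a barrier of 22.5 kcal/mol at ωB97M-V/def2-TZVP//B3LYP-D3(BJ)/def2-SVP in the gas phase, in free energy (low modes after Grimme, 1 atm), above the separated molecules. The final rung switches the standard state and carries a barrier of 20.6 kcal/mol at ωB97M-V/def2-TZVP//B3LYP-D3(BJ)/def2-SVP in the gas phase, in free energy (low modes after Grimme, 1 M), above the separated molecules.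

Up to here every count began at the separated molecules. From where else can it begin? The two partners also form a complex, and that minimum at the reactant end of the path is a starting point of its own. Counted from there, the saddle point stands at a barrier of 13.9 kcal/mol at ωB97M-V/def2-TZVP//B3LYP-D3(BJ)/def2-SVP in the gas phase, in electronic energy, above the complex of the two partners. The free-energy entry for the same start is a barrier of 15.3 kcal/mol at ωB97M-V/def2-TZVP//B3LYP-D3(BJ)/def2-SVP in the gas phase, in free energy (low modes after Grimme, 1 atm), above the complex of the two partners. How far apart do the two zeros lie? Counted from the complex of the two partners the barrier in electronic energy at B3LYP-D3(BJ)/def2-SVP in the gas phase is 6.0 kcal/mol higher than counted from the separated molecules. Keep basis-set superposition in mind: with a double-zeta basis, partners that sit close use each other's basis functions, so the complex and the saddle point both come out a few kcal/mol too low relative to the separated molecules.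

Now the other end of the path, the ring `C[C@]1(C(F)(F)F)CC(Br)=NO1`. The step has a -55.1 kcal/mol reaction energy at ωB97M-V/def2-TZVP//B3LYP-D3(BJ)/def2-SVP in the gas phase, in electronic energy, between the minima at the two ends of the path. The step shows a -45.7 kcal/mol reaction energy at B3LYP-D3(BJ)/def2-SVP in the gas phase, in electronic energy, between the minima at the two ends of the path.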